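`C1C[C:5]([CH3:4])=[C:6]([C:7](C2CC2)=[O:9])C1>>C1C[C:5](=[CH2:4])/[C:6](=[C:7](/C2CC2)[OH:9])C1`

`N#C[C:7]([C:6]1=[C:5]([CH3:4])CCC1)=[O:9]>>N#C/[C:7](=[C:6]1\CCC[C:5]1=[CH2:4])[OH:9]`

Each of the two reactions drawn here, read from left to right, is a [1,5] sigmatropic shift of hydrogen from a methyl group, cis to the carbonyl group, to the oxygen of an enone or enal, giving a dienol.

The skeleton that reacts is the same in the cyclopropyl member and the cyano member: a cyclopentene ring with a methyl group on one alkene carbon and a carbonyl group on the other. The ring double bond is C5-C6. C5 carries the methyl carbon C4, and C6 carries the carbonyl carbon C7, whose oxygen is O9. The three remaining ring carbons are methylene groups. In both reactions the H4-C4 bond breaks and the H4-O9 bond forms, so H4 passes from carbon to oxygen. In the same step, C4-C5 rises to a double bond, C5-C6 drops to a single bond, C6-C7 rises to a double bond and C7-O9 drops to a single bond. The one group that is changed sits on C7: a cyclopropyl ring in the cyclopropyl member, a cyano group in the cyano member, each joined to C7 through a carbon atom. C7 is an atom of the reacting chain, two of its bonds change order, and it stands next to O9, the atom that receives H4. Each product is a dienol: C4 is now a methylene end on C5, and C6 is doubly bonded to C7, which holds the hydroxyl oxygen O9 and the changed group.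

No structure is optimised anew for either level: the geometries are those of B3LYP-D3(BJ)/def2-SVP; both members' barriers are counted from the reactant at its lowest located minimum; the kind of energy and the medium stay the same throughout: electronic energy, in the gas phase; a gap is called only where it is larger than 1.0 kcal/mol.

The cyclopropyl member's barrier stands at 29.6 kcal/mol and the cyano member's at 28.1 kcal/mol at B3LYP-D3(BJ)/def2-SVP; the gap is 1.5 kcal/mol, and the lower barrier is the cyano member's.

For the cyclopropyl member the barrier at ωB97M-V/def2-TZVP is 32.5 kcal/mol, for the cyano member it is 30.9 kcal/mol; between the two lies a gap of 1.6 kcal/mol, the cyano member being the lower.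

The cyclopropyl member's barrier moves by +2.9 kcal/mol from B3LYP-D3(BJ)/def2-SVP to ωB97M-V/def2-TZVP, the cyano member's by +2.8 kcal/mol: the gap (the cyano member's barrier less the cyclopropyl member's) goes from -1.5 kcal/mol to -1.6 kcal/mol and so moves by 0.1 kcal/mol.

Taking the counted pairs of the class together, 199 pairs of 138 reactions, a gap moves by 0.3 kcal/mol in the median where a barrier moves by 3.0 kcal/mol (sizes alone), and by 0.8 kcal/mol or less in eight pairs of ten; the order that is called at B3LYP-D3(BJ)/def2-SVP, in 77 pairs, stands at ωB97M-V/def2-TZVP in 51, is turned round in none and is too close to call in 26; this pair is among those counted.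

If a further pair of this class is in question, take the gap at B3LYP-D3(BJ)/def2-SVP as the estimate of the gap at ωB97M-V/def2-TZVP, usually to within 0.8 kcal/mol; the barriers themselves move at least twice as far: 3.0 kcal/mol in the median against 0.3 kcal/mol; these numbers are on the change of level alone, not on how true either level is.

Worked on this pair: a move of 0.1 kcal/mol, within the allowance of 0.8 kcal/mol; and the order stands: the lower barrier is the cyano member's at B3LYP-D3(BJ)/def2-SVP and at ωB97M-V/def2-TZVP.

How often such an estimate holds was counted on some computed cases of the class; for further cases it may hold less often.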